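Begin with what the forecaster could see: the reaction as drawn, `c1coc([CH2:3]/[CH:4]=[CH:1]\[CH:8]=[CH:2]/[CH:11]=[CH2:10])c1>>c1coc(\[CH:3]=[CH:4]/[CH:1]=[CH:8]\[CH:2]=[CH:11]/[CH3:10])c1`. It could see which bonds change, and it could see no number of the calculation, neither an energy nor a length. What do the structures themselves say? A furan ring is joined at one of its carbons to C3, a methylene carbon that carries H3. From C3 an open chain runs through C4, C1, C8, C2 and C11 to C10, the terminal methylene carbon, with double bonds at C4-C1, C8-C2 and C11-C10. On the other side the former H3 sits on C10, now a methyl carbon, and the double bonds stand at C3-C4, C1-C8 and C2-C11. So H3-C3 breaks and H3-C10 forms, C3-C4, C1-C8 and C2-C11 rise to double bonds, and C4-C1, C8-C2 and C11-C10 drop to single bonds.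

As drawn, from left to right, this step is a [1,7]-sigmatropic hydrogen shift.

Three things have to be known: how high the barrier stands, how long the two bonds to H3 are at the top, and what the transition state looks like. The forecaster pictured the chain coiling into a helix that would bring C3 and C10 close, with H3 passing through its middle. The forecaster argued that freezing the flexible chain into that tight coil would raise the free energy cost of the barrier. The forecaster reasoned that the furan ring would weaken the H3-C3 bond. It reasoned that the ring would also make the product the more stable side since the new double bond at C3 would be conjugated with it. That stability should pull the transition state slightly toward the reactant, and H3-C3 should stay a little shorter than H3-C10. Both lengths should still lie near the midpoint of their change. The forecaster concluded that the transition state would be central.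

How high is the barrier? An energy needs its terms fixed. What follows is free energy (harmonic, 1 atm) at ωB97M-V/def2-TZVP on geometries from B3LYP-D3(BJ)/def2-SVP in the gas phase wherever nothing else is named, with each barrier counted from the reactant at its lowest located minimum. The calculation gives a barrier of 26.7 kcal/mol in free energy (harmonic, 1 atm) above the reactant at its lowest located minimum at ωB97M-V/def2-TZVP//B3LYP-D3(BJ)/def2-SVP in the gas phase. The blind forecast of 26.0 kcal/mol for the barrier in free energy (harmonic, 1 atm) above the reactant at its lowest located minimum at ωB97M-V/def2-TZVP//B3LYP-D3(BJ)/def2-SVP in the gas phase lies 0.7 kcal/mol under the calculated value and counts as a hit.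

Does the hydrogen stop at an intermediate on its way over? The path runs in one stage.

Now the two bonds to H3. For the bond that breaks, the optimised structures have H3-C3 at 1.11 Å at the reactant end of the path and H3-C3 at 1.35 Å at the transition state. The forecast of 1.38 Å for H3-C3 is 0.03 Å longer than the calculated value and counts as a hit. The bond that forms comes next, with H3-C10 at 1.40 Å. The forecast of 1.45 Å for H3-C10 is 0.05 Å longer than the calculated value and counts as a hit. The finished bond stands as H3-C10 at 1.11 Å at the product end of the path. Side by side, H3-C10 at the transition state, 1.40 Å, is longer than H3-C3, 1.35 Å.

A length is one measure, and a second measure needs its terms as well. By bond order is meant the Wiberg bond order in the IAO basis, by charge the IAO charge, at B3LYP-D3(BJ)/def2-SVP. Around H3 the calculation shows H3-C3 with a bond order of 0.47 at the transition state and H3-C10 with a bond order of 0.42. The chain bonds come in two sets of three, those bound for double bonds and those bound for single bonds. One set has C3-C4 with a bond order of 1.24, C1-C8 with a bond order of 1.33 and C2-C11 with a bond order of 1.37. The other set has C4-C1 with a bond order of 1.55, C8-C2 with a bond order of 1.49 and C11-C10 with a bond order of 1.41.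

Does charge travel with the hydrogen? The migrating atom has a charge of 0.16 e on H3 at the reactant end of the path and a charge of 0.16 e on H3 at the transition state. The carbon that H3 departs from has a charge of -0.26 e on C3 at the reactant end of the path and a charge of -0.21 e on C3 at the transition state. The carbon that receives H3 has a charge of -0.29 e on C10 at the reactant end of the path and a charge of -0.33 e on C10 at the transition state.

How far have the two bonds to H3 moved? H3-C3 has covered 49% of the way to its product bond order, and H3-C10 has covered 45% of the way to its product bond order. On average the two forming and breaking bonds stand at 47% of their change in bond order. H3-C3 and H3-C10 are about equally far along at the transition state.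

What does the transition state look like as a whole? The blind forecast that the transition state would be central holds: this is a central transition state.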